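`COC(=O)C[C:7]#[N+:8][S-:1].c1cncc([C:5]#[CH:9])c1`

What happens to this ring formation when the ester-bearing chain on C7 is swapped for a propyl chain?

Let's start with what the drawings tell us. The two varied partners are `COC(=O)C[C:7]#[N+:8][S-:1]` and `CCC[C:7]#[N+:8][S-:1]`, and both meet the same alkyne, `[CH:9]#[C:5]c1cccnc1`. As drawn, the chain C7, N8, S1 carries a positive charge on N8 and a negative charge on S1. In the alkyne, C5 bears the pyridine ring and C9 bears a hydrogen. Two bonds form: C7-C5 and S1-C9. C7-N8 and C5-C9, each triple as drawn at the start, end up as bonds of the new ring. The products are `COC(=O)Cc1nscc1-c1cccnc1` and `CCCc1nscc1-c1cccnc1`, and each holds a five-membered ring with nitrogen and sulfur side by side.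

The group that varies sits directly on C7, an atom that gains a bond: it is (methoxycarbonyl)methyl in one member and propyl in the other. The alkyne stays untouched. Two questions are open. How high is the barrier in each member? And what happens to the two new bonds at the transition state?

For the energies, barriers are counted from the separated molecules; unless something else is named they are given in electronic energy, in the gas phase, at ωB97M-V/def2-TZVP//B3LYP-D3(BJ)/def2-SVP. Across this pair, from the (methoxycarbonyl)methyl member to the propyl member the barrier in electronic energy above the separated molecules at ωB97M-V/def2-TZVP//B3LYP-D3(BJ)/def2-SVP in the gas phase goes up by 2.9 kcal/mol, from 7.1 kcal/mol to 10.0 kcal/mol.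

Now look at each transition state in turn. The bond to ask about at the start is C7-C5, the new bond on the very carbon that holds the varied group. Then comes S1-C9, the new bond at the other end of the chain. How far has each come in each member, and how evenly do they grow? By bond order is meant the Wiberg bond order in the IAO basis, at B3LYP-D3(BJ)/def2-SVP. The two members are about the same in the mean share of their change in bond order that the two forming bonds have made, the share of its change in bond order that C7-C5 has made, the share of its change in bond order that S1-C9 has made and the synchronicity, all at the transition state. As for the position along the path, the transition state is early in both members.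

That leaves the end of the step, where each member has closed its ring. For the two products, the reaction energy in electronic energy between the separate, relaxed molecules of the two sides at ωB97M-V/def2-TZVP//B3LYP-D3(BJ)/def2-SVP in the gas phase for the (methoxycarbonyl)methyl member, -89.5 kcal/mol, is lower than that for the propyl member, -84.4 kcal/mol.

And the two barriers from the method that supplied the geometries? The barrier in electronic energy above the separated molecules at B3LYP-D3(BJ)/def2-SVP in the gas phase for the propyl member, 5.5 kcal/mol, is higher than that for the (methoxycarbonyl)methyl member, 1.5 kcal/mol.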